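Question: which bonds change between the labelled atoms of the step `O/[CH:2]=[CH:5]/O.C=[C:1](C)[CH:7]=O>>C=[C:1](C)[C@@H:2](O)[C@H:5](O)[CH:7]=O`, what barrier does it carry, and what margin belongs to a further step of its class? Each of the two alkene carbons C2 and C5 carries one hydroxyl group and one hydrogen, with the hydroxyl groups on opposite sides of the double bond as drawn; in the partner, C1 carries a methyl group and a methylene end and is joined to C7, the carbon of an aldehyde group. In this step, as in every member of its class, two carbon-carbon bonds form, a carbon-carbon bond breaks and a carbon-carbon double bond becomes a single bond; the members are steps that start from two molecules, all from a public data set and recomputed here. The sorting looks at the changing bonds and at which of them share an atom, at nothing beyond in the molecules; the members hold up to 10 non-hydrogen atoms. The partner is an unsaturated aldehyde whose alkene carbon C1 and carbonyl carbon C7 are directly bonded, and C1-C7 is the bond that breaks. C1-C2 forms as a new bond, C7-C5 forms as a new bond, and C5-C2 drops to a single bond. Each new bond joins an atom of the pair C2 and C5 to an atom of the pair C1 and C7. At the saddle point these reacting atoms form a ring of four atoms. The product is an open chain in which C2 and C5 stand between C1 and C7, and both are stereocentres as drawn. In this class two molecules meet at the saddle point; level, geometries and harmonic frequencies: B3LYP-D3(BJ)/def2-SVP, gas phase; both barriers count from the separated molecules. To the electronic barrier is added the change in zero-point energy, the energy that a molecule's vibrations keep even at absolute zero. This step has an electronic barrier of 44.5 kcal/mol; with zero-point energy it stands at 45.7 kcal/mol: a correction of +1.2 kcal/mol. Among 186 steps of this class the correction runs from +0.1 kcal/mol to +1.5 kcal/mol in four cases of five, with +0.9 kcal/mol as its median; the step told here lies inside that range. To estimate a further step of this class, add 0.9 kcal/mol to its electronic barrier and expect to be within 0.8 kcal/mol, as for at least four in five counted steps. Here: 44.5 kcal/mol plus 0.9 kcal/mol makes 45.4 kcal/mol, against 45.7 kcal/mol computed: 0.3 kcal/mol apart, inside the margin.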